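`COC(=O)[C:4]1=[C:8](c2ccccc2)[O:7][C:9](=[O:10])[C:5]1=[O:3]`

A phenyl group sits on C8 and a methyl ester group on C4, and C4 and C8 share a double bond in the reaction as drawn: `COC(=O)[C:4]1=[C:8](c2ccccc2)[O:7][C:9](=[O:10])[C:5]1=[O:3]>>COC(=O)[C:4]([C:8](c1ccccc1)=[O:7])=[C:5]=[O:3].[C-:9]#[O+:10]`. As drawn, from left to right, this step is a loss of carbon monoxide from a furan-2,3-dione to an alpha-oxoketene.

What surrounds these atoms in the reactant? In `COC(=O)[C:4]1=[C:8](c2ccccc2)[O:7][C:9](=[O:10])[C:5]1=[O:3]` five atoms make up the ring: C4, C8, O7, C9 and C5. O7 is the ring oxygen, joined to C8 and to C9. C9 and C5 are neighbours, and each is a carbonyl carbon of the ring: C9 bears O10 and C5 bears O3, each by a double bond. C5 is also joined to C4, the carbon with the ester group. Neither C9 nor C5 carries a hydrogen.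

Which bonds are lost? Two bonds break, O7-C9 and C9-C5, and both are ring bonds at C9. The ring opens, and C9 leaves with O10 as `[C-:9]#[O+:10]`, drawn with a negative formal charge on C9 and a positive one on O10.

Which bonds change their order? O7-C8 rises to a double bond. C5-C4 rises to a double bond. C4-C8 drops to a single bond. C9-O10, a double bond in the reactant, is drawn as a triple bond in carbon monoxide.

What is new in the organic product? The five-membered ring is gone from `COC(=O)[C:4](=[C:5]=[O:3])[C:8](=[O:7])c1ccccc1`. C8 is now a ketone carbon, bearing O7 and the phenyl group, and C5 is a ketene carbon, doubly bonded to both C4 and O3.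

Counted from the reactant at its lowest located minimum: electronic energies, gas phase, geometries from B3LYP-D3(BJ)/def2-SVP throughout. Between B3LYP/def2-SVP and B3LYP-D3(BJ)/def2-SVP this step's barrier moves by -0.9 kcal/mol: from 32.1 kcal/mol to 31.2 kcal/mol. In its class, 219 steps computed alike, the same change comes to -0.5 kcal/mol in the median and to between -1.0 kcal/mol and -0.2 kcal/mol in eight of ten: this step lies inside that span. A small median move, -0.5 kcal/mol: on a next step of this class computed alike allow for 0.5 kcal/mol around the barrier at B3LYP/def2-SVP with the median added: so near the sum came to the barrier at B3LYP-D3(BJ)/def2-SVP in eight of ten or more of these steps. For this step too the sum came within the allowance: 31.6 kcal/mol, 0.4 kcal/mol from its barrier at B3LYP-D3(BJ)/def2-SVP.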